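`O=[C:7]=[CH:6]Cl.c1csc([CH:2]=[O:3])c1>>O=[C:7]1[C@@H:6](Cl)[C@H:2](c2cccs2)[O:3]1`

`O=[C:7]=[CH:6]F.c1csc([CH:2]=[O:3])c1>>O=[C:7]1[C@H:6](F)[C@@H:2](c2cccs2)[O:3]1`

Each of the two reactions drawn here, read from left to right, is a [2+2] cycloaddition of a ketene with a carbonyl compound to a beta-lactone.

One atom separates the two structures: the chloro member has chlorine on C6 of its ketene, and the fluoro member has fluorine at that position. The ketene is chloroketene in the chloro member and fluoroketene in the fluoro member. In each, C6 also bears a hydrogen and is double-bonded to C7, which is in turn double-bonded to an unlabelled oxygen. The partner in both reactions is an aldehyde of thiophene, whose formyl carbon C2 bears a hydrogen, is double-bonded to O3 and is attached to the thiophene ring at the carbon next to sulfur.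

Two bonds form in both reactions: C6-C2 and C7-O3. C6-C7 drops to a single bond. C2-O3 drops to a single bond. The halogen, the one group that is changed, stands directly on a reacting atom: C6, one end of the new C6-C2 bond.

Each product has a four-membered ring, a beta-lactone. Its ring runs C7, C6, C2, O3 and back to C7, with the unlabelled oxygen on C7 as the carbonyl oxygen. C6 carries the halogen and a hydrogen, and C2 carries the thiophene ring and a hydrogen.

The numbers compared are electronic energies in the gas phase; the energies at both levels rest on the geometries optimised at B3LYP-D3(BJ)/def2-SVP; a barrier means, for both members, the height above the separated molecules; a gap is called only where it is larger than 1.0 kcal/mol.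

At B3LYP-D3(BJ)/def2-SVP the barrier is 8.5 kcal/mol for the chloro member and 3.9 kcal/mol for the fluoro member; between the two lies a gap of 4.6 kcal/mol, the fluoro member being the lower.

The chloro member's barrier stands at 15.4 kcal/mol and the fluoro member's at 9.9 kcal/mol at ωB97M-V/def2-TZVP: the fluoro member has the lower barrier, by 5.5 kcal/mol.

The chloro member's barrier moves by +6.9 kcal/mol from B3LYP-D3(BJ)/def2-SVP to ωB97M-V/def2-TZVP, the fluoro member's by +6.0 kcal/mol; with its sign, as the fluoro member's barrier less the chloro member's, the gap reads -4.6 kcal/mol and then -5.5 kcal/mol: a move of 0.9 kcal/mol.

With 461 pairs of 357 reactions of this class counted, the median size of a barrier's move is 4.7 kcal/mol, that of a gap's move 0.7 kcal/mol; 1.5 kcal/mol or less is the move of eight gaps in ten; where the gap is called at B3LYP-D3(BJ)/def2-SVP, in 338 pairs, the order holds at ωB97M-V/def2-TZVP in 306, turns in 4 and is too close to call in 28; this pair is among those counted.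

Turning to a further pair of the class, the gap at ωB97M-V/def2-TZVP is usually found within 1.5 kcal/mol of the gap at B3LYP-D3(BJ)/def2-SVP; against a gap's 0.7 kcal/mol, a barrier's own median move is 4.7 kcal/mol: twice as much or more; these numbers are on the change of level alone, not on how true either level is.

With 0.9 kcal/mol, the move of this pair's gap lies within the allowance of 1.5 kcal/mol; the fluoro member has the lower barrier at B3LYP-D3(BJ)/def2-SVP and at ωB97M-V/def2-TZVP alike: the order holds.

How often such an estimate holds was counted on some computed cases of the class; for further cases it may hold less often.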